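Let us begin with what the forecaster had in front of it. It saw the structures, the list of bonds that change, the level and the medium; it saw no number from the calculation. So we put the same things on the board and take our time over the drawing. The reactant is `COC[C@H:5](C)[C:9](=O)[N:8]=[N+:2]=[N-:3]`. C9 carries the carbonyl oxygen and is bonded to C5 on one side and to N8 on the other. N8 is bonded to N2, and N2 to the terminal N3, so a chain of three nitrogens stands on the carbonyl carbon. C5 is a secondary carbon: it bears a methyl group, a methoxymethyl group and one hydrogen. On the right of the arrow we write `COC[C@H:5](C)[N:8]=[C:9]=O` and `[N:2]#[N:3]`. Reading the two sides against each other, C5-N8 forms, C5-C9 breaks and N8-N2 breaks, while C9-N8 gains double-bond character and N2-N3 rises from a double to a triple bond. N2 and N3 leave as a molecule of their own, and C5 ends up bonded to N8.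

The step drawn here, read from left to right, is a Curtius rearrangement.

What can be reasoned from the drawing alone? The forecaster reasoned that the loss of N2 and N3 and the shift of C5 would happen in one stroke. It thought that this single stroke would ease the barrier even with a carbon-carbon bond being cleaved. It argued that a secondary carbon would migrate somewhat more readily than a primary carbon or a methyl group. N8-N2 should be well stretched at the transition state and should not yet be broken. C5-C9 should be considerably lengthened, with C5 bridging C9 and N8. The forecaster pictured bonds partly broken and a new bond partly formed, and it concluded that the transition state would be central. From the secondary migrating group and the single stroke it inferred a height for the barrier.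

Now we go to the optimised structures, and we start with the bond that lets the nitrogens go. The reactant has N8-N2 measuring 1.24 Å at the reactant end of the path, and the saddle point has N8-N2 measuring 1.80 Å at the transition state. The forecast of 1.85 Å for N8-N2 came out 0.05 Å too long, which counts as a hit.

Then comes the bond that joins the migrating carbon to the carbonyl carbon. The calculation has C5-C9 measuring 1.52 Å at the reactant end of the path, and at the saddle point we read C5-C9 measuring 1.60 Å at the transition state. The forecast of 1.95 Å for C5-C9 came out 0.35 Å too long.

On the other side of the migrating carbon, the new bond shows C5-N8 measuring 2.20 Å, on the way to C5-N8 measuring 1.45 Å at the product end of the path.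

We take up a second ruler now. The bond orders are of Wiberg's kind, in the IAO basis and the charges are IAO charges, at B3LYP-D3(BJ)/def2-SVP. With that ruler in hand, the saddle point shows an N8-N2 bond order of 0.48 at the transition state, a C5-C9 bond order of 0.76 and a C5-N8 bond order of 0.15. Beside them stand a C9-N8 bond order of 1.45 and an N2-N3 bond order of 2.87.

How far has each of the three bonds come? For the two that break, N8-N2 stands at 67% of its change in bond order, and C5-C9 stands at 21% of its change in bond order. The bond that forms is the third to ask about: C5-N8 stands at 15% of its change in bond order. On average the three forming and breaking bonds stand at 34% of their change in bond order. The blind forecast that the transition state would be central does not hold: the transition state is early.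

Alongside these stands a synchronicity of 0.52 at the transition state. On the sequence, along the path N8-N2 changes before C5-N8, and along the path N8-N2 changes before C5-C9.

Let us also write the charges on the board, atom by atom. For the nitrogen that leaves with N3 we have N2 with a charge of 0.36 e at the reactant end of the path, then N2 with a charge of 0.14 e at the transition state. For the nitrogen that stays we write N8 with a charge of -0.32 e at the reactant end of the path, then N8 with a charge of -0.25 e at the transition state. On the carbonyl carbon we find C9 with a charge of 0.43 e at the reactant end of the path, then C9 with a charge of 0.41 e at the transition state.

That leaves the energies. The level is ωB97M-V/def2-TZVP//B3LYP-D3(BJ)/def2-SVP in the gas phase and the energies are given in electronic energy, unless something else is named; a barrier is counted from the reactant at its lowest located minimum. For the whole step we set down a -55.1 kcal/mol reaction energy in electronic energy between the separate, relaxed molecules of the two sides at ωB97M-V/def2-TZVP//B3LYP-D3(BJ)/def2-SVP in the gas phase. The climb to the saddle point comes out as a barrier in electronic energy above the reactant at its lowest located minimum at ωB97M-V/def2-TZVP//B3LYP-D3(BJ)/def2-SVP in the gas phase that comes to 27.9 kcal/mol. The blind forecast of 27.0 kcal/mol for the barrier in electronic energy above the reactant at its lowest located minimum at ωB97M-V/def2-TZVP//B3LYP-D3(BJ)/def2-SVP in the gas phase came out 0.9 kcal/mol too low, which counts as a hit.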